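What could a forecaster know from the drawing alone, and what could it not know? It had the reaction as drawn, `COC(=O)[c:9]1[c:12]([O:13][CH2:3][CH:11]=[CH2:2])[cH:6][cH:7][cH:5][cH:10]1>>COC(=O)[C@@:9]1([CH2:2][CH:11]=[CH2:3])[C:12](=[O:13])[CH:6]=[CH:7][CH:5]=[CH:10]1`, and it had no number from the calculation. The step drawn here, read from left to right, is a Claisen-type [3,3]-sigmatropic rearrangement of an allyl vinyl or allyl aryl ether, sulfide or amine.

The drawing settles a good deal. The benzene ring of the reactant carries the ester group on C9 and the ether oxygen O13 on C12, and O13 holds the allyl chain through C3. C9-C2 forms and O13-C3 breaks. C12-O13 rises to a double bond, C3-C11 rises to a double bond, and C11-C2 drops to a single bond. C9 bears no hydrogen, so the product keeps both the ester group and the new carbon link on that ring carbon. The drawing gives no height for the path, no distance at its top and no place for the transition state along it. Those had to be reasoned out.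

The forecaster reasoned that the benzene ring would be traded for a linearly conjugated dienone and that the step would therefore cost much energy. It pictured the allyl chain lying over the ring in a boat array of the reacting atoms. It reasoned that this array would bring the allyl carbons into eclipsing contact with the ring and the ester group, and that the barrier would climb on that account. The forecaster expected a dissociative array at the transition state, with O13-C3 stretched and C9-C2 still long. The forecaster argued that a product so much less stable than the reactant should pull the transition state toward the product side. The forecaster concluded that the long forming bond would keep it central.

Three things have to be known now: how long the two bonds are, how far each has changed, and how high the path climbs. Take the bond that breaks. The computed path starts with O13-C3 measuring 1.43 Å at the reactant end of the path. The optimised geometry at the top then shows O13-C3 measuring 2.29 Å at the transition state; the forecast of 2.00 Å for O13-C3 came out 0.29 Å too short.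

The bond that must form needs the other end of the path as its yardstick, where the calculation has C9-C2 measuring 1.56 Å at the product end of the path. Against that yardstick stands C9-C2 measuring 2.28 Å at the transition state; the forecast of 2.25 Å for C9-C2 came out 0.03 Å too short, which counts as a hit.

Two distances still leave open how much bonding each pair of atoms really has. A measure of bonding is needed, and here the bond orders are of Wiberg's kind, in the IAO basis and the charges are IAO charges, at B3LYP-D3(BJ)/def2-SVP. The two drawn bonds show O13-C3 with a bond order of 0.19 at the transition state and C9-C2 with a bond order of 0.34. The neighbouring bonds have moved as well, with C12-O13 with a bond order of 1.54, C3-C11 with a bond order of 1.58 and C11-C2 with a bond order of 1.39.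

How far is that along the way from one end to the other? Measured against both ends, O13-C3 has made 79% of its change in bond order, while C9-C2 has made 36% of its change in bond order. On average the two forming and breaking bonds stand at 58% of their change in bond order, and the two bonds give a synchronicity of 0.63 at the transition state. The blind forecast that the transition state would be central holds: the transition state is central. The path runs in one stage, and along the path C9-C2 lags behind O13-C3.

What remains is the question of height, and that needs a stated convention: what follows is free energy (low modes after Grimme, 1 atm) at ωB97M-V/def2-TZVP on geometries from B3LYP-D3(BJ)/def2-SVP in the gas phase wherever nothing else is named, with each barrier counted from the minimum at the reactant end of the path. The path computed for this step runs through the boat saddle point. Between reactant and product the calculation places a reaction energy of 9.8 kcal/mol in free energy (low modes after Grimme, 1 atm) between the minima at the two ends of the path at ωB97M-V/def2-TZVP//B3LYP-D3(BJ)/def2-SVP in the gas phase. The climb to the top of this path comes out as a barrier in free energy (low modes after Grimme, 1 atm) above the minimum at the reactant end of the path at ωB97M-V/def2-TZVP//B3LYP-D3(BJ)/def2-SVP in the gas phase that comes to 41.4 kcal/mol. The blind forecast of 37.0 kcal/mol for the barrier in free energy (low modes after Grimme, 1 atm) above the minimum at the reactant end of the path at ωB97M-V/def2-TZVP//B3LYP-D3(BJ)/def2-SVP in the gas phase came out 4.4 kcal/mol too low.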